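`C[C:1]1=[C:4](C2CCCC2)[CH2:6][C:8](=[O:2])[CH2:3]1>>C[C:1]([C:4](C1CCCC1)=[CH2:6])=[CH2:3].[C-:8]#[O+:2]`

`C[C:1]1=[C:4](C)[CH2:6][C:8](=[O:2])[CH2:3]1>>C[C:1]([C:4](C)=[CH2:6])=[CH2:3].[C-:8]#[O+:2]`

The two reactions shown share their class: either one, taken from left to right as drawn, is a cheletropic loss of carbon monoxide from a cyclic ketone to a diene.

One group separates the two structures: the cyclopentyl member carries a cyclopentyl group on C4, and the methyl member carries a methyl group there. The left-hand side of each reaction holds one molecule, a cyclic ketone with the five-membered ring C1, C4, C6, C8, C3. C8 is the carbonyl carbon and bears O2, and C4-C1 is the ring's carbon-carbon double bond. The right-hand side holds two molecules: an open-chain diene and carbon monoxide, which is made up of C8 and O2.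

The same bonds change in both reactions. C6-C8 and C3-C8 are gone, so the ring is open and C8 is bonded to O2 alone. C6-C4 rises to a double bond, and so does C1-C3, each ending in a methylene end of the diene. C4-C1 drops to a single bond and joins the two double bonds of the diene. C8-O2 is double on the left-hand side and triple on the right-hand side.

The changed group sits on C4 on each side, and C4 is itself an atom whose bonds change. On the left-hand side, C4 is next to C6, one of the two carbons bonded to C8. On the right-hand side, C4 is an inner carbon of the diene.

What is compared throughout is the reaction energy at B3LYP-D3(BJ)/def2-SVP in the gas phase; right-hand side less left-hand side, taken between the separate, relaxed molecules of the two sides: that is either member's reaction energy; reaction energies are ranked with their signs, the more negative being the lower, and not ranked at 1.0 kcal/mol or less apart; the structures of reactants and products were optimised once, at B3LYP-D3(BJ)/def2-SVP, and their harmonic frequencies come from that level too; the conditions behind a free energy are an ideal gas at 1 atm for each molecule, and 298.15 K; two product molecules have more free motion than the one reactant had, and only the free energy counts that gain of entropy.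

The cyclopentyl member has a reaction energy of 32.9 kcal/mol in electronic energy, the methyl member one of 31.6 kcal/mol: a difference of 1.3 kcal/mol, and the methyl member lies lower.

In free energy, 19.6 kcal/mol is computed as the reaction energy of the cyclopentyl member, 17.9 kcal/mol as that of the methyl member; the methyl member's reaction energy is the lower of the two, by 1.7 kcal/mol.

The difference, the methyl member's reaction energy less the cyclopentyl member's, is what a formal exchange would cost or give: the methyl member's reaction forwards together with the cyclopentyl member's backwards.

As the kind of energy changes, the cyclopentyl member's reaction energy shifts by -13.3 kcal/mol, the methyl member's by -13.7 kcal/mol; the difference reads -1.3 kcal/mol in electronic energy and -1.7 kcal/mol in free energy and so changes by 0.4 kcal/mol.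

In this class, where 320 pairs of 264 reactions are counted, signs aside, the median is 14.8 kcal/mol for a reaction energy's shift and 0.3 kcal/mol for a difference's change, and 0.7 kcal/mol bounds the change in eight pairs out of ten; 192 pairs can be ranked in electronic energy, and in free energy the ranking is unchanged in 163, reversed in none and lost, as too close, in 29; this pair was itself counted for the class.

For a pair of the class that was not counted, take the difference in free energy to be its value in electronic energy: within 0.7 kcal/mol of that value eight times out of ten; of the 192 ranked pairs the ranking survives in 163; a difference changes by 0.3 kcal/mol in the median, a reaction energy on its own shifts by 14.8 kcal/mol: at least twice as much; the counts compare one setting with the other and give no verdict on the harmonic treatment.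

Held against that rule, this pair's difference changes by 0.4 kcal/mol, within the rule's 0.7 kcal/mol; the methyl member stays the lower member, in electronic energy and in free energy.

How often such an estimate holds was counted on some computed cases of the class; for further cases it may hold less often.

On the same geometries the more reliable ωB97M-V/def2-TZVP gives electronic reaction energies of +27.4 kcal/mol for the cyclopentyl member and +26.0 kcal/mol for the methyl member.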